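The molecule is drawn as `n1c(CN2CCN(c3ccccc3)CC2)c[n:2](n1)[C@H:6]1[CH2:5][CH2:4][CH2:3][CH2:8][C@H:1]1[OH:7]`. Starting at the phenyl ring, the eye passes through a piperazine ring and a methylene link to a triazole, whose nitrogen N2 is bonded to C6 of a cyclohexane ring. The neighbouring C1 carries the hydroxyl oxygen O7. The moving part is that carbon ring, C1-C8-C3-C4-C5-C6. The step is a cyclohexane ring passing out of its chair. The ring starts as a chair and ends as a twist-boat. The origin of both geometries and energies is OrbMol v2 (a neural network potential). In the chair, O7 on C1 is axial and N2 on C6 is equatorial.

The forecaster began with the start, reading the two ring substituents as cis and gauche across the C1-C6 bond and judging it a good one, with the triazole in the roomy equatorial site and the hydroxyl paying only a modest axial penalty. A weak contact from the hydroxyl hydrogen to the triazole nitrogen beside N2 was thought to add some stabilisation in the gas phase, while the piperazine and phenyl tail was set aside as a spectator. Leaving the chair meant crossing a region where several ring torsions approach eclipsing, and the forecaster took that as the main cost, with plain cyclohexane as the baseline. Flattening the C1-C6 torsion was seen to squeeze O7 against the triazole and strain the contact, yet the loss of the axial contacts at O7 was thought to offset part of this, which put the barrier near the parent value or a little above it. For the twist-boat the forecaster again started from the parent ring, reasoned that relief at O7 would bring the energy down and that the flexible form could keep most of the hydrogen contact, and, weighing a partial weakening of that contact against this, settled slightly below the parent value.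

Gas-phase electronic energy is meant, counted from the starting minimum. The computed path makes a climb of 10.2 kcal/mol to the saddle point. The path began from a single starting conformer. For the barrier the guess came to 10.8 kcal/mol, 0.6 kcal/mol too high. The second minimum sits 5.4 kcal/mol above the first, which leaves a return barrier of 4.8 kcal/mol. The guess for the end minus the start, 5.2 kcal/mol, turned out 0.2 kcal/mol too low. The total pucker of the ring is 0.59 Å in the chair, 0.59 Å in the transition state and 0.78 Å in the twist-boat. The potential imitates ωB97M-V with def2-TZVPD. A chair with an axial group need not be the lower of the ring's two chairs. This is the first leg of a ring inversion; the way on to the other chair was not computed.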